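`CC[N:5]=[N+:7]=[N-:2].c1cncc(C[C:9]#[CH:3])c1>>CC[n:5]1[n:7][n:2][cH:3][c:9]1Cc1cccnc1`

`CC[N:5]=[N+:7]=[N-:2].CC(=O)OCC[C:9]#[CH:3]>>CC[n:5]1[n:7][n:2][cH:3][c:9]1CCOC(C)=O`

The two reactions drawn here belong to one class: read from left to right, each is a 1,3-dipolar cycloaddition of an azide to an alkyne.

Single change between the two: the 3-pyridyl member has a pyridine ring where the acetoxymethyl member has an acetoxymethyl group, everything else drawn alike. One molecule is the same in both, ethyl azide, with its chain of three nitrogens N5, N7 and N2 and the ethyl group on N5. The other is a terminal alkyne, with hydrogen on C3 and the side chain on C9. In both alkynes a methylene is bonded directly to C9, and the changed group hangs on that methylene: it is neither on C9 nor next to it, but one atom removed from it. In the acetoxymethyl member that group is a second methylene carrying the ester oxygen of an acetate. In the 3-pyridyl member it is the pyridine ring.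

Bonds, the same for both: N5-C9 forms and N2-C3 forms; no bond breaks as drawn. C9-C3 is a triple bond on the left and a ring bond on the right, and N7-N2 is an azide bond on the left and a ring bond on the right. Products: in each member a triazole, a five-membered ring of three nitrogens and two carbons. Ethyl sits on N5, the side chain on C9, and hydrogen on C3.

Gaps of 1.0 kcal/mol or less are left uncalled; the kind of energy and the level stay the same throughout: electronic energy, at B3LYP-D3(BJ)/def2-SVP; the two barriers have one kind of zero: the separated molecules; both media are asked on one set of geometries, optimised in the gas phase.

In the gas phase, the 3-pyridyl member has a barrier of 10.2 kcal/mol and the acetoxymethyl member one of 12.0 kcal/mol; between the two lies a gap of 1.8 kcal/mol, the 3-pyridyl member being the lower.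

In a conductor-like polarizable continuum model of acetonitrile the barrier is 12.9 kcal/mol for the 3-pyridyl member and 14.0 kcal/mol for the acetoxymethyl member; between the two lies a gap of 1.1 kcal/mol, the 3-pyridyl member being the lower.

With the change of medium the 3-pyridyl member's barrier moves by +2.7 kcal/mol and the acetoxymethyl member's by +2.0 kcal/mol; the acetoxymethyl member's barrier less the 3-pyridyl member's makes a gap of +1.8 kcal/mol before the change and of +1.1 kcal/mol after, a move of 0.7 kcal/mol.

With 420 pairs of 327 reactions of this class counted, a single barrier moves by a median of 2.0 kcal/mol, the gap of a pair by a median of 0.3 kcal/mol, signs left aside; eight of ten gaps keep within 0.8 kcal/mol; among the 226 pairs with a called gap in the gas phase the order is the same in the conductor-like model of acetonitrile for 185, the other way round for none and too close to call for 41; this pair is one of those counted.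

If a further pair of this class is in question, the gap in the gas phase stands for the gap in the conductor-like model of acetonitrile, give or take 0.8 kcal/mol in eight cases of ten; the barriers themselves move at least twice as far: 2.0 kcal/mol in the median against 0.3 kcal/mol; these numbers leave aside how near the continuum model comes to the truth.

Worked on this pair: a move of 0.7 kcal/mol, within the 0.8 kcal/mol that eight of ten keep; the pair's order holds: the 3-pyridyl member has the lower barrier in the gas phase and in the conductor-like model of acetonitrile.

How often such an estimate holds was counted on some computed cases of the class; for further cases it may hold less often.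

Outside that comparison, on the same geometries, the more reliable ωB97M-V/def2-TZVP gives gas-phase barriers of 16.6 kcal/mol for the 3-pyridyl member and 19.1 kcal/mol for the acetoxymethyl member.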